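`O=[N+]([O-])c1cccc(-[c:1]2[n:4][n:11][cH:2][n:3][n:9]2)c1.C[C:5]#[CH:10]>>C[C:5]1=[CH:10][C@@H:2]2[N:11]=[N:4][C@@:1]1(c1cccc([N+](=O)[O-])c1)[N:9]=[N:3]2`

`O=[N+]([O-])c1cccc(-[c:1]2[n:4][n:11][cH:2][n:3][n:9]2)c1.[CH:5]#[CH:10]>>O=[N+]([O-])c1cccc([C@@:1]23[N:4]=[N:11][C@@H:2]([N:3]=[N:9]2)[CH:10]=[CH:5]3)c1`

As drawn, from left to right, either reaction is a Diels-Alder reaction of an azine with an alkyne.

What stays the same in the methyl member and the hydrogen member is the azine, a six-membered ring whose atoms run C1, N4, N11, C2, N3, N9 and back to C1. Four of these ring atoms are nitrogen and two are carbon. C1 carries a phenyl ring with a nitro group meta to the azine, and C2 carries a hydrogen atom. The partner in each reaction is a terminal alkyne with the triple bond C5-C10, and C10 carries a hydrogen atom in both. Two new bonds form in each reaction, C1-C5 and C2-C10. The drawing has no bond that breaks. C5-C10 drops from a triple to a double bond. The ring bonds C1-N9, C1-N4, N3-C2 and N11-C2 drop to single bonds. N9-N3 and N4-N11 rise to double bonds. The one group that is changed stands on C5, an atom of the triple bond that gains a bond to C1: the alkyne of the methyl member is propyne, with a methyl group on C5, and the alkyne of the hydrogen member is ethyne, with a hydrogen atom on C5. Each product is a bicyclic molecule with C1 and C2 as bridgeheads, joined by three bridges of two atoms each: N4-N11, N9-N3 and C5-C10.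

At 1.0 kcal/mol or less a gap counts as too close to call; the zero of both barriers is the separated molecules; no structure is optimised anew for the other kind of energy: geometries and harmonic frequencies are those of B3LYP-D3(BJ)/def2-SVP; every barrier below is computed at B3LYP-D3(BJ)/def2-SVP in the gas phase; the free energies are for 298.15 K, each molecule taken as an ideal gas at 1 atm; two freely moving molecules have become one body at the saddle point, which trades translation and rotation for vibration, and the free energy counts this trade where the electronic energy does not. For the methyl member the barrier in electronic energy is 12.7 kcal/mol, for the hydrogen member it is 13.9 kcal/mol: the two lie 1.2 kcal/mol apart, and the methyl member has the lower barrier. The methyl member comes to a barrier of 25.9 kcal/mol in free energy, the hydrogen member to one of 25.6 kcal/mol; at 0.3 kcal/mol apart the two are too close to call. The barriers move by +13.2 kcal/mol for the methyl member and by +11.7 kcal/mol for the hydrogen member between electronic energy and free energy; the gap, the hydrogen member's barrier less the methyl member's, goes from +1.2 kcal/mol to -0.3 kcal/mol: a move of 1.5 kcal/mol. For the 150 pairs counted in this class, which 119 reactions make up, a barrier's move has a median size of 13.5 kcal/mol, a gap's move one of 1.1 kcal/mol, and eight of ten gaps move by no more than 1.7 kcal/mol; of the 74 pairs with a called gap in electronic energy the order is the same in free energy for 43, the other way round for 1 and too close to call for 30; this pair is among those counted. For a further pair of this class, the estimate of the gap in free energy is the gap in electronic energy, to within 1.7 kcal/mol in eight cases of ten; a barrier by itself moves by 13.5 kcal/mol in the median, at least twice as far as a gap (1.1 kcal/mol); how true the harmonic treatment is lies outside these numbers. The gap of this pair moves by 1.5 kcal/mol, which lies within the 1.7 kcal/mol that covers eight cases of ten; the methyl member has the lower barrier in electronic energy; in free energy the two are too close to call.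

How often such an estimate holds was counted on some computed cases of the class; for further cases it may hold less often.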